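The alkene `[CH2:2]=[CH:6]OC(=O)OC` carries a methoxycarbonyloxy group on C6, joined through an oxygen directly to that carbon, while C2 at the other end of the double bond is a bare methylene end. In the hydrogen member, `[CH2:2]=[CH2:6]`, a hydrogen stands on C6 in place of that group. The partner in both is the peracid `[O:4]=[C:8]([O:10][OH:9])C1CC1`, with H9 on O9 at the end of its peroxy chain. As drawn, the reaction runs `COC(=O)O[CH:6]=[CH2:2].C1CC1[C:8](=[O:4])[O:10][OH:9]>>COC(=O)O[C@@H:6]1[CH2:2][O:9]1.C1CC1[C:8]([OH:4])=[O:10]`. O9 passes to the alkene: C2-O9 and C6-O9 form, O9-O10 breaks, and H9 moves over to O4, so O9-H9 breaks and H9-O4 forms. The varied group sits on an atom that gains a bond.

What should that group do to the barrier? From the structures one would expect the peracid to act as an electrophile, with the barrier falling as the alkene becomes richer in electrons. The forecaster reasoned that the lone pairs of the oxygen on C6 would pass electron density into the double bond. It reasoned that the carbonate carbonyl would temper that donation and that the net effect would stay activating. The forecaster concluded that the methoxycarbonyloxy member would have the lower barrier. It also guessed the size of the gap.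

What follows is electronic energy at ωB97M-V/def2-TZVP on geometries from B3LYP-D3(BJ)/def2-SVP in the gas phase, with each barrier counted from the separated molecules, wherever nothing else is named. On the order of the two members, the blind forecast that the methoxycarbonyloxy member would have the lower barrier does not hold: the barrier in electronic energy above the separated molecules at ωB97M-V/def2-TZVP//B3LYP-D3(BJ)/def2-SVP in the gas phase for the methoxycarbonyloxy member, 28.0 kcal/mol, is higher than that for the hydrogen member, 26.3 kcal/mol. The blind forecast of 2.5 kcal/mol for the gap by which the methoxycarbonyloxy member would lie below the other, both barriers taken in electronic energy above the separated molecules at ωB97M-V/def2-TZVP//B3LYP-D3(BJ)/def2-SVP in the gas phase, came out 4.2 kcal/mol too large. In the calculation, the barrier in electronic energy above the separated molecules at ωB97M-V/def2-TZVP//B3LYP-D3(BJ)/def2-SVP in the gas phase of the methoxycarbonyloxy member lies 1.7 kcal/mol above that of the hydrogen member.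

What does the group do at the atom that bears it? The bond orders are of Wiberg's kind, in the IAO basis, at B3LYP-D3(BJ)/def2-SVP. The bond to ask about is C6-O9. C6-O9 at the transition state of the hydrogen member, 2.03 Å, is shorter than that bond at the transition state of the methoxycarbonyloxy member, 2.22 Å, and the share of its change in bond order that C6-O9 has made at the transition state of the methoxycarbonyloxy member, 22%, is smaller than that at the transition state of the hydrogen member, 37%.

What of the other new carbon-oxygen bond, at the methylene end? C2-O9 at the transition state of the methoxycarbonyloxy member, 1.99 Å, is shorter than that bond at the transition state of the hydrogen member, 2.03 Å. Within each member the two bonds to O9 can be set against each other: C6-O9 at the transition state of the methoxycarbonyloxy member, 2.22 Å, is longer than C2-O9, 1.99 Å, while C2-O9 at the transition state of the hydrogen member, 2.03 Å, and C6-O9, 2.03 Å, are about the same.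

How does the transfer of H9 stand? H9-O4 at the transition state of the hydrogen member, 1.57 Å, is shorter than that bond at the transition state of the methoxycarbonyloxy member, 1.63 Å. Across the remaining distances and shares, the two members are about the same in the O9-H9 distance, the O9-O10 distance, the share of its change in bond order that C2-O9 has made, the share of its change in bond order that H9-O4 has made and the share of its change in bond order that O9-O10 has made, all at the transition state. At the transition state of the methoxycarbonyloxy member, C6-O9 is less advanced than O9-O10. The transition state is early in both members.

Where does the step end? The reaction energy in electronic energy between the separate, relaxed molecules of the two sides at ωB97M-V/def2-TZVP//B3LYP-D3(BJ)/def2-SVP in the gas phase for the methoxycarbonyloxy member, -50.5 kcal/mol, is lower than that for the hydrogen member, -47.8 kcal/mol. Beside the barriers named so far stands a second pair, where the barrier in electronic energy above the separated molecules at B3LYP-D3(BJ)/def2-SVP in the gas phase for the hydrogen member, 15.9 kcal/mol, is higher than that for the methoxycarbonyloxy member, 14.7 kcal/mol.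

Left to ask about is O9-H9. The share of its change in bond order that O9-H9 has made at the transition state of the hydrogen member, 15%, is larger than that at the transition state of the methoxycarbonyloxy member, 5%. Does that share go along with the barrier in this pair?

In this pair the lower barrier in electronic energy above the separated molecules at ωB97M-V/def2-TZVP//B3LYP-D3(BJ)/def2-SVP in the gas phase goes with the larger share of its change in bond order that O9-H9 has made at the transition state.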